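The reactant `C[Si](C)(C)O[C:5]1=[CH:3][C@@H:6](C)[N:8]=[N:4][CH2:2]1` is a six-membered ring that bears two substituents. A methyl group stands on C6, which is bonded to N8. A trimethylsilyloxy group stands on C5, which is bonded to the methylene carbon C2, and C2 in turn is bonded to N4. C5 is also doubly bonded to C3, and C3 is joined to C6.

As drawn, the step runs `C[Si](C)(C)O[C:5]1=[CH:3][C@@H:6](C)[N:8]=[N:4][CH2:2]1>>C[Si](C)(C)O[C:5](/[CH:3]=[CH:6]/C)=[CH2:2].[N:4]#[N:8]`. C6-N8 and C2-N4 break, and N4 and N8 leave as dinitrogen. In the same step, C6-C3 rises to a double bond, C5-C2 rises to a double bond, N4-N8 rises to a triple bond, and C3-C5 drops to a single bond.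

As drawn, from left to right, this step is a retro-Diels-Alder loss of dinitrogen from a 3,6-dihydropyridazine to a diene.

How high is the saddle point on this way, and what exactly does that height count? Which kind of energy is it told in, and where does the count start? Here the level is ωB97M-V/def2-TZVP//B3LYP-D3(BJ)/def2-SVP in the gas phase, energies are told in electronic energy and a barrier is measured from the reactant at its lowest located minimum, save where something else is named. On that footing, the reactant faces a 13.7 kcal/mol barrier at ωB97M-V/def2-TZVP//B3LYP-D3(BJ)/def2-SVP in the gas phase, in electronic energy, above the reactant at its lowest located minimum.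

What becomes of this number when the kind of energy changes? Zero-point energy comes in next, and the step then carries an 11.7 kcal/mol barrier at ωB97M-V/def2-TZVP//B3LYP-D3(BJ)/def2-SVP in the gas phase, in electronic energy with zero-point energy, above the reactant at its lowest located minimum. Enthalpy is the following kind, with a 12.1 kcal/mol barrier at ωB97M-V/def2-TZVP//B3LYP-D3(BJ)/def2-SVP in the gas phase, in enthalpy, above the reactant at its lowest located minimum. Free energy comes after it, and the calculation finds an 11.1 kcal/mol barrier at ωB97M-V/def2-TZVP//B3LYP-D3(BJ)/def2-SVP in the gas phase, in free energy (harmonic, 1 atm), above the reactant at its lowest located minimum. Set beside that figure, going from electronic energy to free energy (harmonic, 1 atm) at B3LYP-D3(BJ)/def2-SVP in the gas phase lowers the barrier, counted from the reactant at its lowest located minimum, by 2.6 kcal/mol.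

What does the treatment of the low modes do to the free energy? With that choice made, the step carries an 11.2 kcal/mol barrier at ωB97M-V/def2-TZVP//B3LYP-D3(BJ)/def2-SVP in the gas phase, in free energy (low modes after Grimme, 1 atm), above the reactant at its lowest located minimum.

One choice in the free energy remains open, the standard state. The standard state is the reference pressure or concentration at which each species enters a free energy, and for a dissolved species it is a fixed molar concentration. Under the other standard state, the step has an 11.1 kcal/mol barrier at ωB97M-V/def2-TZVP//B3LYP-D3(BJ)/def2-SVP in the gas phase, in free energy (harmonic, 1 M), above the reactant at its lowest located minimum. The treatment of the low modes on that same footing brings an 11.2 kcal/mol barrier at ωB97M-V/def2-TZVP//B3LYP-D3(BJ)/def2-SVP in the gas phase, in free energy (low modes after Grimme, 1 M), above the reactant at its lowest located minimum.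

From where is all of this counted? Each barrier so far starts at the reactant at its lowest located minimum. The minimum at the reactant end of the path is a starting point of its own. Counted from there, the step has a 12.0 kcal/mol barrier at ωB97M-V/def2-TZVP//B3LYP-D3(BJ)/def2-SVP in the gas phase, in electronic energy, above the minimum at the reactant end of the path.

Where does the step lead, once the dinitrogen has gone?

The step ends with a -38.0 kcal/mol reaction energy at ωB97M-V/def2-TZVP//B3LYP-D3(BJ)/def2-SVP in the gas phase, in electronic energy, between the minima at the two ends of the path.

It also shows a -34.3 kcal/mol reaction energy at B3LYP-D3(BJ)/def2-SVP in the gas phase, in electronic energy, between the minima at the two ends of the path.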